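`[Pd+:3]<-1<-2([c:1]3cc(-n4c(C(=O)NC5CCC5)cc5cccnc45)ccc3C)(<-[CH:6](=[CH2:5]1)C#N)<-[P:4](C)(C)CC[P:2]2(C)C`

Begin with the organic partner, an aryl ring held on palladium Pd3 through C1, with a methyl group on the ring carbon beside C1. Further round that ring sits the nitrogen of a fused pyrrole and pyridine unit, which carries a cyclobutyl amide. Its companion on the metal is acrylonitrile, attached through C5 and C6, with the nitrile on C6. Here is the step:

`[Pd+:3]<-1<-2([c:1]3cc(-n4c(C(=O)NC5CCC5)cc5cccnc45)ccc3C)(<-[CH:6](=[CH2:5]1)C#N)<-[P:4](C)(C)CC[P:2]2(C)C>>[Pd+:3]<-12<-3(<-[cH]4[c:1]3(c(ccc4-n3c(cc4cccnc34)C(NC3CCC3)=O)C)[CH2:5][C@@H:6]2C#N)<-[P:4](C)(CC[P:2]1(C)C)C`

How do you read the drawing? Arrows mark ligand atoms that lend electrons to the metal, and arrows from neighbouring carbons stand together for one side-on hold. What else sits on the metal? At the start Pd3 bears bis(dimethylphosphino)ethane. What charge does the complex carry? The complex is a cation with one charge, treated without a counterion. Both geometries and energies were computed with OrbMol v2, a neural network potential. In the drawing C1-C5 forms while Pd3-C5 breaks, Pd3-C1 loosens and C5-C6 drops from a double to a single bond. As drawn, the step is an insertion of an alkene into a bond between cationic palladium and an aryl carbon. At the start C1 stands across Pd3 from P4, at the end C6 from P2, and no rearranged form was examined. This is one step of the cycle, from a complex treated as formed. The alkene starts near the plane of the other ligands, so no turn from an upright form is in the barrier.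

The forecaster saw the drawing, the kind of step, the method and a note on the starting form, and no number. The forecaster reasoned that the chelating diphosphine kept C1 and the alkene neighbours on the metal, which left little turning to do before reaction, and that the barrier was mostly the true cost of moving the aryl group. It took the positive charge to make the metal electrophilic, judged the phosphine methyl groups too small to crowd much, and thought that P4, a strong donor, weakened the Pd3-C1 bond and helped the ring migrate. The aryl group, it reasoned, attacked the open terminal carbon C5 while the metal kept C6, which put the new metal-alkyl bond beside the electron-withdrawing nitrile. It charged a modest penalty to the methyl group beside C1 for twisting the ring, treated the amide-bearing heterocycle as a spectator, and settled on a moderate barrier. It pictured a four-centre saddle point, with the ring keeping contact with the metal as it moved. The forecaster judged that trading a weak alkene bond for a carbon-carbon sigma bond, with the ring filling the vacant site, made the step clearly exothermic.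

What did the calculation find along the path? In the first minimum C1-C5 is 2.61 Å, at the saddle point 2.07 Å, in the second minimum 1.52 Å. On C1-C5 in the transition structure the forecaster gave 2.05 Å, which is 0.02 Å too short. Pd3-C1 runs from 2.07 Å in the first minimum to 2.13 Å at the transition state. For Pd3-C1 in the transition state the guess, 2.13 Å, equals what was computed. Pd3-C5 runs from 2.33 Å through 2.30 Å at the saddle to 2.74 Å. C6-C5 is 1.37 Å in the first minimum, 1.43 Å in the transition state and 1.53 Å in the second minimum. Pd3-C6 runs from 2.14 Å in the transition state to 2.09 Å in the second minimum. And the phosphorus donors? Pd3-P4 measures 2.29 Å at the saddle, against 2.36 Å in the first minimum and 2.23 Å in the second minimum. In the first minimum Pd3-P2 is 2.28 Å, at the transition state 2.31 Å, in the second minimum 2.35 Å. At the end the ring that moved is held side-on by Pd3, through C1 and a neighbouring carbon, drawn as two arrows. OrbMol v2 imitates ωB97M-V/def2-TZVPD, and a small network trained at this level on similar steps corrected the electronic energies. How much does the step cost, then? Gas-phase electronic energy is meant, measured from the starting minimum. The path crosses a 4.5 kcal/mol barrier. The path was traced from a single starting conformer. For the barrier the guess stood at 15.0 kcal/mol, 10.5 kcal/mol too high. The second minimum sits 23.3 kcal/mol below the first. On the end minus the start the forecaster gave -10.0 kcal/mol, which is 13.3 kcal/mol too high.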